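Five atoms make up the ring in which the bonds change, and the reaction as drawn shows them: `CS(=O)(=O)[N:6]=[N+:3]=[N-:7].COB(OC)[C:8]#[CH:4]>>COB(OC)[c:8]1[n:7][n:3][n:6](S(C)(=O)=O)[cH:4]1`. As drawn, from left to right, this step is a 1,3-dipolar cycloaddition of an azide to an alkyne.

Reading the drawing as a bench chemist does, I start with the azide chain, N6, N3 and N7, with its formal plus charge on N3 and its formal minus charge on N7. The methylsulfonyl group sits on N6. In the alkyne, C8 carries the boron with its two methoxy groups, and C4 carries the hydrogen. Two bonds form, N6-C4 and N7-C8. C4 and C8 stay joined to each other, and N6 and N7 stay joined through N3, so a five-membered ring closes. The sulfonyl group stays on N6, and the boron stays on C8.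

That leaves plain questions. How high is the pass on the way to this ring? From where is that height counted? And how much does the number depend on the method used?

What follows is electronic energy at ωB97M-V/def2-TZVP on geometries from B3LYP-D3(BJ)/def2-SVP in the gas phase, with each barrier counted from the separated molecules, wherever nothing else is named. For the azide and the alkyne starting apart, the calculation has a barrier that comes to 17.4 kcal/mol above the separated molecules, in electronic energy at ωB97M-V/def2-TZVP//B3LYP-D3(BJ)/def2-SVP in the gas phase.

The same pass also comes with a barrier that comes to 23.5 kcal/mol above the complex of the two partners, in electronic energy at ωB97M-V/def2-TZVP//B3LYP-D3(BJ)/def2-SVP in the gas phase.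

How far apart do the two starting points lie with the method that supplied the structures? Counted from the complex of the two partners the barrier in electronic energy at B3LYP-D3(BJ)/def2-SVP in the gas phase is 9.6 kcal/mol higher than counted from the separated molecules. The depth of the complex is no sharp number here: in a double-zeta basis close partners borrow each other's basis functions, and that lowers both the complex and the transition state by a few kcal/mol against the separated molecules.

Now I leave every structure alone and change only the method. Keeping the structures of the saddle point and of the minima on both sides as B3LYP-D3(BJ)/def2-SVP gave them, the barrier in electronic energy above the separated molecules in the gas phase is 11.2 kcal/mol at B3LYP-D3(BJ)/def2-SVP, 17.0 kcal/mol at B3LYP/6-31G(d), 20.0 kcal/mol at M06-2X/def2-TZVP and 17.4 kcal/mol at ωB97M-V/def2-TZVP.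

Each of these can be set against the method that made the structures. For the first comparison, from B3LYP-D3(BJ)/def2-SVP to B3LYP/6-31G(d)//B3LYP-D3(BJ)/def2-SVP the barrier, counted from the separated molecules, rises by 5.8 kcal/mol; both barriers are in electronic energy in the gas phase. For the second, from B3LYP-D3(BJ)/def2-SVP to M06-2X/def2-TZVP//B3LYP-D3(BJ)/def2-SVP the barrier, counted from the separated molecules, rises by 8.8 kcal/mol; both barriers are in electronic energy in the gas phase.

Where does the step lead? It ends at the closed ring, with the boron still on C8. The step has a reaction energy of -57.5 kcal/mol between the minima at the two ends of the path, in electronic energy at ωB97M-V/def2-TZVP//B3LYP-D3(BJ)/def2-SVP in the gas phase. The calculation also yields a reaction energy of -56.1 kcal/mol between the minima at the two ends of the path, in electronic energy at B3LYP-D3(BJ)/def2-SVP in the gas phase.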